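How high is the barrier for turning this amide? Before any energy, look at the drawing: `[c:7]1(C)[c:5]([NH:4][C:2](=[O:8])[CH:1]2CCCCCC2)c(=[O:3])n(cc1)Cc1ccc(F)cc1` The step is a rotation around the carbon-nitrogen bond of an N-aryl amide. Start and end carry the same bonds, and nothing forms or breaks along the way; the whole story lies in shape. The bond in question, C2-N4, joins the carbonyl carbon C2 to the nitrogen N4. Read outward from it. C2 carries O8 and also C1, a carbon of a cycloheptane ring. N4 carries H4 and also C5, a carbon of a pyridone ring. On the flanks of C5 sit C7, with its methyl group, and the ring carbonyl, with O3. The ring nitrogen, beside that carbonyl, carries a fluorobenzyl group. The source of both energies and geometries is the neural network potential OrbMol v2.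

The drawing leaves several things open. Which group faces O8 at each stage? Does C2-N4 stretch on the way up? Does N4 keep its shape? What becomes of the contact between H4 and O3? Do the single bonds on either side of the amide stay still?

Use O8 as your landmark, and place each group on N4 by its dihedral angle to that oxygen. C5 and H4 trade places: C5 is on the side of O8 before the turn, H4 after the turn. Before the turn the dihedral angle O8-C2-N4-C5 is about -10°, at the transition state -58°, after the turn about -160°. The dihedral angle O8-C2-N4-H4 runs from about -160° through 70° in the transition state to about -5°. At the transition state both groups on N4 lean toward O8, one on each face of the carbonyl plane.

Now turn to the bonds around the amide carbon and the geometry at the nitrogen. At the transition state C2-N4 comes to 1.47 Å; it is 1.38 Å before the turn and 1.38 Å after the turn. C2-O8 passes from 1.21 Å before the turn to 1.20 Å at the saddle point and to 1.21 Å after the turn. C2-C1 is 1.52 Å before the turn, 1.51 Å in the transition structure and 1.52 Å after the turn. The sum of the three bond angles at N4 moves from 352° through about 335° at the transition state to 355°. The potential was trained to match ωB97M-V/def2-TZVPD.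

Follow H4 toward the pyridone carbonyl. The contact H4···O3 runs from 2.3 Å through 3.7 Å at the transition state to 3.3 Å.

The neighbouring single bonds take part as well. A turn about C5-N4 comes with the motion. The twist about C5-N4 (zero when flat) is about 60° before the turn, about 40° at the saddle point and about 50° after the turn. C2-C1 turns as well on the way.

Now back to your question. Barriers count from the starting form, in gas-phase electronic energy. The climb from that form costs a barrier of 14.9 kcal/mol. The path was traced from one starting conformer. The end lies 2.8 kcal/mol above the start. The end form faces a barrier of 12.1 kcal/mol for the way back. Only one of the two paths over the top was calculated.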